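`Clc1ccc[n:3]c1.C[C@:4]1(C(F)(F)F)[O:6][O:1]1`

C4 carries a methyl group and a trifluoromethyl group, and it closes a three-membered ring with O6 and O1. N3 is the ring nitrogen of the pyridine, and one ring carbon lies between N3 and the carbon that bears the chlorine. The reaction as drawn is `Clc1ccc[n:3]c1.C[C@:4]1(C(F)(F)F)[O:6][O:1]1>>Clc1ccc[n+:3]([O-:6])c1.C[C:4](C(F)(F)F)=[O:1]`. As drawn, from left to right, this step is an oxidation of a pyridine at nitrogen to its N-oxide by a dioxirane. N3-O6 forms, O6-O1 breaks and O6-C4 breaks, while C4-O1 rises to a double bond.

What should happen at O6? The forecaster reasoned that the lone pair of N3 would attack O6 along the axis of O6-O1. It reasoned that these electrons would flow into the antibonding orbital of that bond. O6-O1 should lengthen as N3-O6 forms, and O6-C4 should stay essentially intact at the saddle point. O6-C4 should lengthen only once O1 had become a developing alkoxide on C4. The forecaster concluded that O6-O1 would change first and that O6-C4 would break in a second stage, with no minimum between the stages.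

What of the position and height of the saddle point? The forecaster expected an early transition state because the transfer should be strongly exothermic. The forecaster reasoned that the chlorine would make N3 a weaker nucleophile and that the trifluoromethyl group would make O6 a better electrophile. It weighed these two effects and guessed a single figure for the barrier.

The path comes next. What follows is electronic energy at B3LYP-D3(BJ)/def2-SVP in the gas phase, with each barrier counted from the complex of the two partners, wherever nothing else is named. The charges are IAO charges and the bond orders are of Wiberg's kind, in the IAO basis. For the three bonds at O6, once 26% of the stretch of the path in which the bonds change lies behind, the electronic energy at B3LYP-D3(BJ)/def2-SVP in the gas phase has come to 8.5 kcal/mol above the complex of the two partners; N3-O6 measures 1.99 Å (bond order 0.28), O6-O1 measures 1.75 Å (0.66), O6-C4 measures 1.38 Å (0.92).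

Where does the transition state lie? The transition state is reached at 44% of the stretch of the path in which the bonds change. The blind forecast that the transition state would be early holds: judged by how far the bond changes have come at the transition state, 36% on average (under 40% early, over 60% late), the transition state is early; the per cent of the stretch says where it lies on the way, which is another measure.

How high is the saddle point? The calculation gives a 19.3 kcal/mol barrier at ωB97M-V/def2-TZVP//B3LYP-D3(BJ)/def2-SVP in the gas phase, in electronic energy, above the complex of the two partners. Beside that stands a 10.6 kcal/mol barrier at B3LYP-D3(BJ)/def2-SVP in the gas phase, in electronic energy, above the complex of the two partners. The blind forecast of 14.0 kcal/mol for the barrier in electronic energy above the complex of the two partners at B3LYP-D3(BJ)/def2-SVP in the gas phase proved 3.4 kcal/mol too high.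

In what sequence do O6-O1 and O6-C4 change? The blind forecast that O6-O1 would change before O6-C4 along the path holds: along the path O6-O1 changes before O6-C4. O6-O1 is half changed at 40% of the stretch of the path in which the bonds change, and O6-C4 is half changed at 67% of that stretch.

Does the path run in one stage or in two? The blind forecast that the path would run in two stages does not hold: along the path the bonds change in one stage.

Then the same three bonds once more: once 98% of the stretch of the path in which the bonds change lies behind, the electronic energy at B3LYP-D3(BJ)/def2-SVP in the gas phase has come to 25.4 kcal/mol below the complex of the two partners; N3-O6 measures 1.27 Å (bond order 1.22), O6-O1 measures 2.46 Å (0.06), O6-C4 measures 2.02 Å (0.16).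

The point at 98% of that stretch is not the path's end: its energy stands 13.0 kcal/mol above the minimum at the product end of the path. The calculation finds a reaction energy of -38.4 kcal/mol at B3LYP-D3(BJ)/def2-SVP in the gas phase, in electronic energy, between the minima at the two ends of the path.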